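`COC(=O)[CH:7]=[N+:8]=[N-:6].C[C:1](C)=[N:4]CC#N`

Which bonds have to be made, and which multiple bonds have to give way, among C7, N8, N6, C1 and N4? The step, as drawn, runs `COC(=O)[CH:7]=[N+:8]=[N-:6].C[C:1](C)=[N:4]CC#N>>COC(=O)[C@H:7]1[N:8]=[N:6][N:4](CC#N)[C:1]1(C)C`. As drawn, from left to right, this step is a 1,3-dipolar cycloaddition of a diazo compound to an imine.

The left-hand partner, `COC(=O)[CH:7]=[N+:8]=[N-:6]`, is methyl diazoacetate. Its carbon C7 carries one hydrogen and the methyl ester group, and it is double-bonded to N8, the nitrogen drawn with the positive charge. N8 is double-bonded in turn to the end nitrogen N6, drawn with the negative charge. The right-hand partner, `C[C:1](C)=[N:4]CC#N`, is an imine. C1 is the imine carbon and carries two methyl groups and no hydrogen. N4 is the imine nitrogen, and its one substituent is a methylene group that ends in the cyano group. The bonds of the ester group and of the cyano group are drawn the same on both sides of the arrow.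

Two bonds form: C7-C1 joins the diazo carbon to the imine carbon, and N6-N4 joins the end nitrogen of the diazo unit to the imine nitrogen. C7-N8 drops to a single bond, and C1-N4 drops to a single bond. N8-N6 is drawn as a double bond on both sides of the arrow. At the saddle point the reacting atoms form a ring of five atoms, and the ester carbonyl group is s-trans to the reacting C7-N8 double bond.

The product, `COC(=O)[C@H:7]1[N:8]=[N:6][N:4](CC#N)[C:1]1(C)C`, has a new ring of five atoms, closed by the two new bonds, with three nitrogens in a row between C7 and C1. C7 is now a ring carbon with its hydrogen and ester group and a drawn stereocentre, C1 a ring carbon with no hydrogen, N4 a ring nitrogen with three single bonds, and N8 and N6 carry no formal charge.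

The geometries come from B3LYP-D3(BJ)/def2-SVP; the barriers, electronic energies in the gas phase, count from the separated molecules. 28.9 kcal/mol at B3LYP/def2-SVP, 17.8 kcal/mol at B3LYP-D3(BJ)/def2-SVP: this step's barrier moves by -11.1 kcal/mol between the two. Of its class 46 steps are computed alike: for them that move has a median of -8.5 kcal/mol, and eight of ten lie between -10.2 kcal/mol and -6.5 kcal/mol: this step lies under the lower end of that span. A next step of this class computed alike: its barrier at B3LYP/def2-SVP plus the class's median, give or take 2.0 kcal/mol, is what to expect at B3LYP-D3(BJ)/def2-SVP: it held in eight of ten or more of these steps. This step's own sum, 20.4 kcal/mol, misses its barrier at B3LYP-D3(BJ)/def2-SVP by 2.6 kcal/mol: more than the allowance; without the median added the miss is 11.1 kcal/mol; this step is itself among the 46 steps counted.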